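All three paths start from the same molecule, `[CH3:11][C@H:9]([CH2:10]C#N)[O:4][CH:8]=[O:5]`. What has to be settled is which hydrogen travels to O5 and which alkene stays behind. The methylene hydrogen Z-alkene path is drawn as `C[C@H:9]([CH2:10]C#N)[O:4][CH:8]=[O:5]>>C/[CH:9]=[CH:10]\C#N.[O:4]=[CH:8][OH:5]`, and the methylene hydrogen E-alkene path as `C[C@H:9]([CH2:10]C#N)[O:4][CH:8]=[O:5]>>C/[CH:9]=[CH:10]/C#N.[O:4]=[CH:8][OH:5]`. Both take H10 from C10: H10-O5 forms, H10-C10 breaks and C9-O4 breaks. In both, C10-C9 and C8-O4 rise to double bonds, and C8-O5 drops to a single bond. These two share their bonds and go by different names, for the alkene each leaves: the Z-alkene `C/C=C\C#N` and the E-alkene `C/C=C/C#N`. The methyl hydrogen path, `N#CC[C@@H:9]([CH3:11])[O:4][CH:8]=[O:5]>>N#CC[CH:9]=[CH2:11].[O:4]=[CH:8][OH:5]`, reaches for a different hydrogen, H11 on C11. There H11-O5 forms, H11-C11 breaks and C9-O4 breaks. C11-C9 and C8-O4 rise to double bonds, and C8-O5 drops to a single bond, giving `C=CCC#N` beside `O=CO`. In all three the reacting atoms form a ring of six atoms at the transition state.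

Three things need answers. How far has each hydrogen moved at its transition state? How high is each barrier from the shared zero? And what, if anything, sets the transition states apart?

The yardstick for bonds and charges needs naming: the charges are IAO charges and the bond orders are of Wiberg's kind, in the IAO basis, at B3LYP-D3(BJ)/def2-SVP. Begin with the methylene hydrogen Z-alkene path. H10-C10 has made 58% of its change in bond order at the transition state of the methylene hydrogen Z-alkene path, and H10-O5 has made 54% of its change in bond order. Is one of these two bonds in front of the other? H10-C10 and H10-O5 are about equally far along at the transition state of the methylene hydrogen Z-alkene path. The same question goes to the methylene hydrogen E-alkene path, with the same atoms. H10-C10 has made 59% of its change in bond order at the transition state of the methylene hydrogen E-alkene path, and H10-O5 has made 54% of its change in bond order. For that pair, at the transition state of the methylene hydrogen E-alkene path, H10-C10 and H10-O5 are about equally far along. On the methyl hydrogen path the traveller is H11. H11-C11 has made 53% of its change in bond order at the transition state of the methyl hydrogen path, and H11-O5 has made 46% of its change in bond order.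

Now the heights, and a convention has to come with them: unless something else is named, an energy here is an electronic energy at ωB97M-V/def2-TZVP on geometries from B3LYP-D3(BJ)/def2-SVP in the gas phase, and a barrier is counted from the reactant at its lowest located minimum. How do the three barriers stand? In rising order of the barrier in electronic energy above the reactant at its lowest located minimum at ωB97M-V/def2-TZVP//B3LYP-D3(BJ)/def2-SVP in the gas phase: the methylene hydrogen Z-alkene path, 46.2 kcal/mol, and the methylene hydrogen E-alkene path, 46.5 kcal/mol, about the same; the methyl hydrogen path, 53.3 kcal/mol. Do the two methylene paths differ at all? The barrier in electronic energy above the reactant at its lowest located minimum at ωB97M-V/def2-TZVP//B3LYP-D3(BJ)/def2-SVP in the gas phase of the methylene hydrogen Z-alkene path and that of the methylene hydrogen E-alkene path lie 0.3 kcal/mol apart, which counts as about the same. Can either be named over the other? The methylene hydrogen Z-alkene path and the methylene hydrogen E-alkene path lie too close to name a winner. And what is the gap to the methyl hydrogen path? The barrier in electronic energy above the reactant at its lowest located minimum at ωB97M-V/def2-TZVP//B3LYP-D3(BJ)/def2-SVP in the gas phase of the methylene hydrogen Z-alkene path lies 7.1 kcal/mol below that of the methyl hydrogen path.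

What, then, differs at the transition states? Where does each one stand along its path? The transition state is central in all three paths. The bond that breaks in every path is the next to check, and the question is how far it has gone. In rising order of the share of its change in bond order that C9-O4 has made at the transition state: the methylene hydrogen E-alkene path, 51%, and the methylene hydrogen Z-alkene path, 51%, about the same; the methyl hydrogen path, 63%. What charge does the departing oxygen carry at that point? In rising order of the charge on O4 at the transition state: the methyl hydrogen path, -0.47 e; the methylene hydrogen Z-alkene path, -0.42 e, and the methylene hydrogen E-alkene path, -0.41 e, about the same. And the carbon that gives up its hydrogen? The calculation has a charge of -0.40 e on C10 at the transition state of the methylene hydrogen Z-alkene path, a charge of -0.39 e on C10 at the transition state of the methylene hydrogen E-alkene path and a charge of -0.46 e on C11 at the transition state of the methyl hydrogen path. One question remains: what separates the products from the reactant on each path? In rising order of the reaction energy in electronic energy between the separate, relaxed molecules of the two sides at ωB97M-V/def2-TZVP//B3LYP-D3(BJ)/def2-SVP in the gas phase: the methylene hydrogen Z-alkene path, 16.8 kcal/mol, and the methylene hydrogen E-alkene path, 17.3 kcal/mol, about the same; the methyl hydrogen path, 20.7 kcal/mol.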